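In `Fc1ccc([N:5]=[N+:4]=[N-:3])cc1.C/[CH:2]=[CH:9]\OC(F)(F)F>>C[C@@H:2]1[N:3]=[N:4][N:5](c2ccc(F)cc2)[C@@H:9]1OC(F)(F)F`, two bonds have to be made, N5-C9 and N3-C2, and no pair of bonded atoms comes apart. Across the drawing, C9-C2 drops to a single bond, and N5-N4 drops to a single bond. The azide chain runs N5, N4, N3: N5 carries the fluorinated benzene ring, N4 bears the formal positive charge, and N3, at the free end of the chain, bears the formal negative charge. On the alkene, C2 carries the methyl group and C9 carries the oxygen of the trifluoromethoxy group. The terminal nitrogen N3 ends up bonded to the methyl-bearing carbon C2, and the aryl-bearing N5 ends up bonded to C9, the carbon with the oxygen substituent. In the product, C2, N3, N4, N5 and C9 make up a ring of five atoms, N3 and N4 are joined by a double bond, and no atom carries a formal charge. C2 and C9 are drawn as stereocentres. The step drawn here, read from left to right, is a 1,3-dipolar cycloaddition of an azide to an alkene.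

What the drawing leaves open is the energy of the way there: where the highest point lies, how high it stands, and how the lengths of the new bonds run. Two quantities follow the new bonds along the path, length and bond order. Here the level is B3LYP-D3(BJ)/def2-SVP in the gas phase, energies are told in electronic energy and a barrier is measured from the complex of the two partners, save where something else is named. Throughout, by bond order is meant the Wiberg bond order in the IAO basis. The pairs to watch are N5 with C9 and N3 with C2. 3% into the stretch of the path in which the bonds change, the electronic energy at B3LYP-D3(BJ)/def2-SVP in the gas phase stands at 12.3 kcal/mol above the complex of the two partners; N5-C9 is 2.52 Å long (bond order 0.06), N3-C2 is 2.51 Å long (0.06). Where on the path does the transition state lie? 40% of the stretch of the path in which the bonds change lies before the transition state. How long are N5-C9 and N3-C2 at that point? 40% into the stretch of the path in which the bonds change, the electronic energy at B3LYP-D3(BJ)/def2-SVP in the gas phase stands at 22.0 kcal/mol above the complex of the two partners; N5-C9 is 2.19 Å long (bond order 0.30), N3-C2 is 2.07 Å long (0.39). How high is the barrier? The calculation finds a barrier of 22.0 kcal/mol at B3LYP-D3(BJ)/def2-SVP in the gas phase, in electronic energy, above the complex of the two partners. Alongside it stands a barrier of 25.9 kcal/mol at ωB97M-V/def2-TZVP//B3LYP-D3(BJ)/def2-SVP in the gas phase, in electronic energy, above the complex of the two partners. How far have the forming bonds come in bond order at the transition state? At the transition state the two forming bonds stand, on average, at 35% of their change in bond order; under 40% counts as early and over 60% as late, so it is early; the per cent of the stretch measures something else, the place on the way. The path runs in one stage.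

Attention now returns to N5-C9 and N3-C2. 96% into the stretch of the path in which the bonds change, the electronic energy at B3LYP-D3(BJ)/def2-SVP in the gas phase stands at 10.5 kcal/mol below the complex of the two partners; N5-C9 is 1.60 Å long (bond order 0.89), N3-C2 is 1.51 Å long (0.96). The path goes on beyond the point at 96% of that stretch: the energy there is still 12.1 kcal/mol above the minimum at the product end of the path. The calculation assigns the step a -22.6 kcal/mol reaction energy at B3LYP-D3(BJ)/def2-SVP in the gas phase, in electronic energy, between the minima at the two ends of the path.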